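How far along its path does the saddle point of the step `C/[N+:7]([CH2-:6])=[CH:8]\C#N.CO[CH:1]=[CH2:9]>>CO[C@H:1]1[C@H:8](C#N)[N:7](C)[CH2:6][CH2:9]1` lie, and where does that place it among the steps of its class?

The groups at the reacting atoms can be read off the structures. In `[CH2-:6]/[N+:7](C)=[CH:8]/C#N`, C8 bears a cyano group and one hydrogen, and it is doubly bonded to N7. N7 bears a methyl group and a formal positive charge. C6, the other neighbour of N7, is a methylene end with a formal negative charge, and it bears nothing beyond its two hydrogens. So the cyano group stands on one end of the chain C6, N7, C8, and the other end carries no group. In `[CH2:9]=[CH:1]OC`, C1 bears a methoxy group through its oxygen, along with one hydrogen, and it is doubly bonded to C9, a methylene end with two hydrogens. The methoxy group sits directly on C1, and C9 carries no group. Each partner thus brings one substituted and one unsubstituted reacting carbon.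

The step drawn here, read from left to right, is a 1,3-dipolar cycloaddition of an azomethine ylide to an alkene.

Two bonds form, and they join the partners end to end. C8-C1 forms between the carbon with the cyano group and the carbon with the methoxy group. C6-C9 forms between the two methylene ends. So the two substituted carbons become neighbours, and the two unsubstituted carbons become neighbours as well. N7-C8 and C1-C9 drop to single bonds, and the alkene of `[CH2:9]=[CH:1]OC` is gone. In the product `CO[C@@H:1]1[CH2:9][CH2:6][N:7](C)[C@H:8]1C#N`, C1, C8, N7, C6 and C9 make up a five-membered ring. N7 is now a neutral amine nitrogen with the methyl group, C6 and C8 as its three neighbours, and the formal charges of `[CH2-:6]/[N+:7](C)=[CH:8]/C#N` are gone. C8 keeps the cyano group and C1 keeps the methoxy group, so these two groups stand on adjacent ring carbons. C6 and C9 are the two ring methylene carbons. The methyl, cyano and methoxy groups are carried through unchanged. The shape of the transition state of this step is exo.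

How far a bond has come means the share that it has made of its change in Wiberg bond order between the path's two ends; energies are electronic, at B3LYP-D3(BJ)/def2-SVP, in the gas phase, counted from the complex of the two partners. 4.9 kcal/mol up to the saddle point, -44.2 kcal/mol from end to end of the path. At the saddle point C8-C1 measures 2.58 Å (bond order 0.20) and C6-C9 measures 2.27 Å (bond order 0.32). 26%: so far, on the mean, the two forming bonds have come at the saddle point; over 258 steps of the class, computed alike, the median is 27%, and the middle eight tenths run from 20% to 30%: this step lies inside that span. Up to a reaction energy of -43.0 kcal/mol, their median, these steps make up the more downhill half, with saddle points at a median of 26%; the other half at 27%: within a point of each other: in this class the two halves do not part; this step is of the more downhill half. Beside two other classes computed alike, from the most downhill on, each with its median reaction energy and the median of how far the bonds have come at its saddle points: this step's class, 258 steps: -43.0 kcal/mol, 27%; a rearrangement of an isocyanide to a nitrile, 195 steps: -19.3 kcal/mol, 61%; a loss of carbon dioxide from a 1,3,4-oxathiazol-2-one to a nitrile sulfide, 44 steps: +8.6 kcal/mol, 62%. In this step's class the bonds have come within 7 points of the class's median in eight of ten or more of the steps: so much to allow for on a next step of the class. For steps of this kind the more reliable ωB97M-V/def2-TZVP puts the reaction energy about 9 kcal/mol lower than B3LYP-D3(BJ)/def2-SVP does, which would make it about -53 kcal/mol for this step. At ωB97M-V/def2-TZVP the median reaction energy for this step's class would be about -52 kcal/mol in place of -43.0 kcal/mol. At ωB97M-V/def2-TZVP the median reaction energy for the loss of carbon dioxide from a 1,3,4-oxathiazol-2-one to a nitrile sulfide would be about +18 kcal/mol in place of +8.6 kcal/mol.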